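In `C[O:5][C:8][CH2:9]c1ncco1>>C[O:5]/[CH:8]=[CH:9]/c1ncco1` one bond has to be made and one broken: H9-C8 forms and H9-C9 breaks. C9-C8 rises to a double bond. As drawn, C8 carries O5 and C9 and bears no hydrogen, while C9 carries two hydrogens, H9 among them, and the five-membered ring with its nitrogen and oxygen. As drawn, from left to right, this step is a 1,2-shift of hydrogen in a singlet carbene.

How high is the barrier on the way from the one structure to the other? And when somebody quotes the barrier of this saddle point, which energy, which level and which medium stand behind the number?

The starting convention needs saying: energies are given in electronic energy at ωB97M-V/def2-TZVP//B3LYP-D3(BJ)/def2-SVP in the gas phase, unless something else is named, and a barrier is counted from the reactant at its lowest located minimum. On that footing the step has a barrier in electronic energy above the reactant at its lowest located minimum at ωB97M-V/def2-TZVP//B3LYP-D3(BJ)/def2-SVP in the gas phase that comes to 23.0 kcal/mol.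

What becomes of that number as the kind of energy changes? Zero-point energy is the first term to enter, and the step then has a barrier in electronic energy with zero-point energy above the reactant at its lowest located minimum at ωB97M-V/def2-TZVP//B3LYP-D3(BJ)/def2-SVP in the gas phase that comes to 21.1 kcal/mol. Enthalpy comes next, with a barrier in enthalpy above the reactant at its lowest located minimum at ωB97M-V/def2-TZVP//B3LYP-D3(BJ)/def2-SVP in the gas phase that comes to 20.8 kcal/mol.

The free energy of activation is the gap in Gibbs energy between the saddle point and the reactant, the quantity that sets the rate of a step at a given temperature. For this saddle point the calculation finds a barrier in free energy (harmonic, 1 atm) above the reactant at its lowest located minimum at ωB97M-V/def2-TZVP//B3LYP-D3(BJ)/def2-SVP in the gas phase that comes to 21.9 kcal/mol. The treatment of the low modes is the next choice, and it leaves a barrier in free energy (low modes after Grimme, 1 atm) above the reactant at its lowest located minimum at ωB97M-V/def2-TZVP//B3LYP-D3(BJ)/def2-SVP in the gas phase that comes to 21.5 kcal/mol. The standard state is the last choice, and the step shows a barrier in free energy (harmonic, 1 M) above the reactant at its lowest located minimum at ωB97M-V/def2-TZVP//B3LYP-D3(BJ)/def2-SVP in the gas phase that comes to 21.9 kcal/mol and a barrier in free energy (low modes after Grimme, 1 M) above the reactant at its lowest located minimum at ωB97M-V/def2-TZVP//B3LYP-D3(BJ)/def2-SVP in the gas phase that comes to 21.5 kcal/mol.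

What happens when the geometries stay and the method of the energy changes? On the geometries optimised at B3LYP-D3(BJ)/def2-SVP, the saddle point's and those of the minima on both sides, the barrier in electronic energy above the reactant at its lowest located minimum in the gas phase comes to 20.5 kcal/mol at B3LYP-D3(BJ)/def2-SVP, 22.5 kcal/mol at M06-2X/6-311+G(d,p), 23.2 kcal/mol at M06-2X/6-31G(d), 18.5 kcal/mol at PBE0-D3(BJ)/def2-SVP and 23.0 kcal/mol at ωB97M-V/def2-TZVP.

Each of these can also be read as a shift from the level of the geometry. Set against B3LYP-D3(BJ)/def2-SVP, M06-2X/6-311+G(d,p)//B3LYP-D3(BJ)/def2-SVP raises the barrier, counted from the reactant at its lowest located minimum, by 2.0 kcal/mol, both in electronic energy in the gas phase; set against B3LYP-D3(BJ)/def2-SVP, M06-2X/6-31G(d)//B3LYP-D3(BJ)/def2-SVP raises the barrier, counted from the reactant at its lowest located minimum, by 2.7 kcal/mol, both in electronic energy in the gas phase. In the third comparison, set against B3LYP-D3(BJ)/def2-SVP, PBE0-D3(BJ)/def2-SVP//B3LYP-D3(BJ)/def2-SVP lowers the barrier, counted from the reactant at its lowest located minimum, by 2.0 kcal/mol, both in electronic energy in the gas phase.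

Last comes the medium: what does a solvent continuum do to the barrier? One solvent comes with two models: going from the gas phase to a conductor-like polarizable continuum model of acetonitrile at B3LYP-D3(BJ)/def2-SVP, in electronic energy, raises the barrier, counted from the reactant at its lowest located minimum, by 1.3 kcal/mol, and going from the gas phase to the SMD (solvation model based on density) continuum model of acetonitrile at B3LYP-D3(BJ)/def2-SVP, in electronic energy, raises the barrier, counted from the reactant at its lowest located minimum, by 1.1 kcal/mol. A second solvent remains: going from the gas phase to a conductor-like polarizable continuum model of toluene at B3LYP-D3(BJ)/def2-SVP, in electronic energy, moves the barrier, counted from the reactant at its lowest located minimum, by 0.7 kcal/mol, which counts as about the same, and going from the gas phase to the SMD (solvation model based on density) continuum model of toluene at B3LYP-D3(BJ)/def2-SVP, in electronic energy, moves the barrier, counted from the reactant at its lowest located minimum, by 0.2 kcal/mol, which counts as about the same.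

Where does the step lead?

The step shows a reaction energy in electronic energy between the minima at the two ends of the path at ωB97M-V/def2-TZVP//B3LYP-D3(BJ)/def2-SVP in the gas phase that comes to -52.0 kcal/mol. The calculation finds a reaction energy in electronic energy between the minima at the two ends of the path at B3LYP-D3(BJ)/def2-SVP in the gas phase that comes to -58.0 kcal/mol.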